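What the forecaster had in front of it was a drawing, the list of bonds that change, the level and the medium, and no number from the calculation. The step as drawn is `Br/[CH:1]=[CH:5]/[CH:6]=[CH2:8].c1cncc(C[CH:7]=[O:3])c1>>Br[C@H:1]1[CH:5]=[CH:6][CH2:8][O:3][C@@H:7]1Cc1cccnc1`. The step drawn here, read from left to right, is a hetero-Diels-Alder reaction of a diene with a heterodienophile. Partner A is `[CH2:8]=[CH:6]/[CH:5]=[CH:1]/Br`, which bears C1, C5, C6 and C8, and partner B is `[O:3]=[CH:7]Cc1cccnc1`, which bears O3 and C7.

Anyone who makes molecules can read the drawing the same way. C1 carries the bromine, and C7 carries the pyridylmethyl group through a single methylene carbon. Two bonds form, C1-C7 and C8-O3, and a six-membered ring closes with O3 in it. C7-O3, C1-C5 and C6-C8 each drop to a single bond, and C5-C6 rises to a double bond. The product has the bromine and the pyridylmethyl group on neighbouring ring carbons.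

The forecaster started with the height of the barrier. It reasoned that the carbon-oxygen double bond of partner B would be weak with no strong acceptor to activate it. It thought the pyridylmethyl group would do little beyond mild induction. It reasoned that partner A would bring little help with only a bromine on it. The forecaster argued that two neutral closed-shell molecules would meet with nothing charged to help them. It expected the cost of bringing two molecules together into one tight transition state to come on top of the electronic barrier.

For the two forming bonds, the forecaster reasoned that C7 would be the electrophilic end and C1 the nucleophilic end. It expected C1-C7 to be the more advanced bond at the transition state and C8-O3 to trail it. It thought the lone pair on O3 would be a poor partner for C8 until C1-C7 was well along. It also reasoned that the bromine would slow the C1 end and pull the two distances closer together. The forecaster judged that both forming bonds would be in the usual range and that the ring would be well short of its product shape. From that the forecaster concluded that the transition state would be central.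

Now the calculation. Here the path runs in one stage, and the transition state has a single imaginary frequency of 543i cm-1. C1-C7 makes up 55% of the stretching of the two forming bonds in the imaginary mode, and C8-O3 makes up 45% of the stretching of the two forming bonds in the imaginary mode.

The optimised structure has a C1-C7 distance of 2.10 Å at the transition state. The forecast of 2.10 Å for C1-C7 turned out exactly right, which counts as a hit. The new carbon-oxygen bond comes in with a C8-O3 distance of 1.99 Å. On that distance, the forecast of 2.30 Å for C8-O3 turned out 0.31 Å too long. For scale, the same two atom pairs come to a C1-C7 distance of 1.54 Å at the product end of the path and a C8-O3 distance of 1.41 Å.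

Next come the bond orders. By bond order is meant the Wiberg bond order in the IAO basis, by charge the IAO charge, at B3LYP-D3(BJ)/def2-SVP. The structure shows C1-C7 with a bond order of 0.44 at the transition state and C8-O3 with a bond order of 0.38. Among the bonds already present, the calculation has C1-C5 with a bond order of 1.40, C6-C8 with a bond order of 1.44 and C7-O3 with a bond order of 1.44. Partner A also shows C5-C6 with a bond order of 1.43. C1-C7 has covered 45% of the way to its product bond order, and C8-O3 has covered 39% of the way to its product bond order. On average the two forming bonds stand at 42% of their change in bond order. The blind forecast that the transition state would be central holds: the transition state is central.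

Charge is the next question. Partner A has given up 0.17 e of charge at the transition state, and partner B has taken up 0.17 e of charge at the transition state. The methylene end of partner A carries -0.26 e on C8 at the reactant end of the path and -0.11 e on C8 at the transition state.

That leaves the energies. The level is PBE0-D3(BJ)/def2-SVP//B3LYP-D3(BJ)/def2-SVP in the gas phase, the energies are given in free energy (harmonic, 1 atm) and a barrier is counted from the separated molecules, unless something else is named. The path computed for this step runs through the exo saddle point, though the endo one is lower in energy. The climb splits into what it costs to bend each partner and what the two bent partners give back to each other. The 27.1 kcal/mol of electronic energy to distort partner A, the 13.2 kcal/mol of electronic energy to distort partner B and the electronic interaction energy of -22.9 kcal/mol between them add up to the barrier of 17.4 kcal/mol in electronic energy above the separated molecules at B3LYP-D3(BJ)/def2-SVP in the gas phase. For the step from end to end, the calculation returns a -18.4 kcal/mol reaction energy at PBE0-D3(BJ)/def2-SVP//B3LYP-D3(BJ)/def2-SVP in the gas phase, in free energy (harmonic, 1 atm), between the separate, relaxed molecules of the two sides. In the calculation, one set of structures, the saddle point and the minima on both sides as optimised at B3LYP-D3(BJ)/def2-SVP, gives a barrier in free energy (harmonic, 1 atm) above the separated molecules in the gas phase of 33.9 kcal/mol at B3LYP-D3(BJ)/def2-SVP, 33.0 kcal/mol at B3LYP-D3(BJ)/6-31G(d), 38.1 kcal/mol at B3LYP-D3(BJ)/def2-TZVP, 36.4 kcal/mol at M06-2X/6-31G(d) and 32.5 kcal/mol at PBE0-D3(BJ)/def2-SVP. The blind forecast of 39.0 kcal/mol for the barrier in free energy (harmonic, 1 atm) above the separated molecules at PBE0-D3(BJ)/def2-SVP//B3LYP-D3(BJ)/def2-SVP in the gas phase turned out 6.5 kcal/mol too high. For steps of this kind the more reliable ωB97M-V/def2-TZVP puts the reaction energy about 7 kcal/mol higher than PBE0-D3(BJ)/def2-SVP does, which would make it about -11 kcal/mol in free energy for this step.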